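The bonds to make in `C[CH:4]=[C:3](O)O.C/[CH:2]=[N:9]/N>>C[CH:4]1[C:3](O)(O)[N:9](N)[CH:2]1C` are C2-C4 and N9-C3, and the double bonds to give up are C3-C4 and C2-N9. The bonds that change in this step: a carbon-carbon bond forms, a carbon-nitrogen bond forms, a carbon-carbon double bond becomes a single bond and a carbon-nitrogen double bond becomes a single bond; the members of its class, steps that start from two molecules, drawn from a public data set and recomputed here, share this pattern. The sorting looks at the changing bonds and at which of them share an atom, at nothing beyond in the molecules; the members hold up to 10 non-hydrogen atoms.

One reactant is propene-1,1-diol: C3 carries two hydroxyl groups and is double-bonded to C4, which carries a methyl group and one hydrogen. The other is the hydrazone of acetaldehyde: C2 carries a methyl group and one hydrogen and is double-bonded to N9, which carries an amino group. C2-C4 joins the two carbons that carry methyl groups, and N9-C3 joins the nitrogen that carries the amino group to the carbon that carries the hydroxyl groups. At the saddle point the reacting atoms C2, C3, C4 and N9 form a ring of four atoms. The product is an azetidine, a saturated ring of four atoms running N9, C3, C4, C2. In it N9 bears the amino group, C3 bears both hydroxyl groups, and C2 and C4 each bear a methyl group and a hydrogen.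

Counted from the separated molecules: electronic energies, gas phase, geometries from B3LYP-D3(BJ)/def2-SVP throughout. From B3LYP-D3(BJ)/def2-SVP to ωB97M-V/def2-TZVP this step's barrier goes from 51.6 kcal/mol to 52.8 kcal/mol: by +1.2 kcal/mol. That move has a median of +2.7 kcal/mol in its class (85 steps computed alike) and runs from +1.2 kcal/mol to +4.6 kcal/mol in eight of ten: this step lies at the lower edge of that span. For a next step computed alike expect the barrier at ωB97M-V/def2-TZVP within 1.9 kcal/mol of its barrier at B3LYP-D3(BJ)/def2-SVP plus the class's median: the sum lay that near in eight of ten or more of the steps counted. Taken as it is, this step's barrier at B3LYP-D3(BJ)/def2-SVP misses the one at ωB97M-V/def2-TZVP by 1.2 kcal/mol; the sum with the median, 54.3 kcal/mol, is 1.5 kcal/mol off, within the allowance; here the barrier at B3LYP-D3(BJ)/def2-SVP taken as it is lies nearer than the sum. This step is one of the 85 steps counted.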